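`[CH:7]#[N+:3][CH2-:2].c1cc([C:5]#[CH:6])co1>>c1cc([C:5]2=[CH:6][CH2:2][N:3]=[CH:7]2)co1`

`O=[N+]([O-])c1ccc([C:7]#[N+:3][CH2-:2])cc1.c1cc([C:5]#[CH:6])co1>>O=[N+]([O-])c1ccc([C:7]2=[N:3][CH2:2][CH:6]=[C:5]2c2ccoc2)cc1`

The pair shown is made of two reactions of a single class: each time, from left to right as drawn, a 1,3-dipolar cycloaddition of a nitrile ylide to an alkyne.

The single change between the two reactions lies on C7: the hydrogen member has a hydrogen there, the 4-nitrophenyl member a 4-nitrophenyl group. On the left-hand side of each reaction stand two molecules, a nitrile ylide and an alkyne. In the nitrile ylide, C7 is triply bonded to N3, which carries a formal positive charge and is bonded to the methylene carbon C2, which carries a formal negative charge. In the alkyne, a furan ring bears C5, and C5 is triply bonded to the terminal carbon C6. The right-hand side of each reaction is one molecule with a five-membered ring of four carbons and one nitrogen. This ring runs C7, N3, C2, C6, C5 and back to C7. Two bonds are new on the right-hand side: C7-C5 and C2-C6. Both triple bonds of the left-hand side are gone: C5-C6 is a double bond on the right-hand side, and the carbon-nitrogen triple bond of the nitrile ylide stands as a double bond in the ring. The formal charges on N3 and C2 are gone as well. The changed group stands directly on C7 on both sides, an atom whose bonds change. In the 4-nitrophenyl member a carbon of the benzene ring is bonded to C7, and the nitro group sits further off, at the ring position opposite that carbon.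

The level B3LYP-D3(BJ)/def2-SVP and electronic energy are common to the four reaction energies; the same structures, those optimised in the gas phase, are used in both media; either member's reaction energy is a difference between the separate, relaxed molecules of the two sides: right-hand side less left-hand side; lower means further towards the negative; at 1.0 kcal/mol or less apart, two reaction energies are too close to call.

In the gas phase the reaction energy of the hydrogen member is -92.5 kcal/mol and that of the 4-nitrophenyl member -91.8 kcal/mol; neither is named as the lower, since 0.7 kcal/mol is too close to call.

The hydrogen member has a reaction energy of -91.8 kcal/mol in a conductor-like polarizable continuum model of acetonitrile, the 4-nitrophenyl member one of -90.1 kcal/mol; the difference comes to 1.7 kcal/mol, and the lower value belongs to the hydrogen member.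

Subtracting the hydrogen member's reaction energy from the 4-nitrophenyl member's gives the energy of a formal exchange: the 4-nitrophenyl member's reaction forwards, the hydrogen member's backwards.

As the medium changes, the hydrogen member's reaction energy shifts by +0.7 kcal/mol, the 4-nitrophenyl member's by +1.7 kcal/mol; with its sign, the difference is +0.7 kcal/mol before and +1.7 kcal/mol after the change, 1.0 kcal/mol apart.

The count for this class covers 175 pairs built from 187 reactions: one reaction energy shifts by 1.0 kcal/mol and a pair's difference by 0.3 kcal/mol (median sizes); in eight pairs out of ten the difference changes by 0.6 kcal/mol at most; of 99 pairs with a lower member in the gas phase, that member is still the lower in the conductor-like model of acetonitrile in 87, the other one in none, and the call is too close in 12; the pairs counted for the class include this pair.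

Looking ahead to the next pair of this class, no correction is applied: the difference in the gas phase is taken over in the conductor-like model of acetonitrile, and eight times out of ten that misses by 0.6 kcal/mol or less; the ranking is kept in 87 of 99 ranked pairs; one reaction energy alone shifts by 1.0 kcal/mol in the median, at least double the 0.3 kcal/mol of a difference; the 0.6 kcal/mol reflects how the differences scatter, not how accurate the continuum model is.

Carried over unchanged, this pair's difference would be off by 1.0 kcal/mol, outside the 0.6 kcal/mol allowed; no ranking can be given in the gas phase; in the conductor-like model of acetonitrile the hydrogen member is the lower.

How often such an estimate holds was counted on some computed cases of the class; for further cases it may hold less often.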